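`Cl[C:2]([CH:9]=[C:3]=[O:6])=[O:5].C[C:1](c1cc(F)cc(F)c1)=[O:4]>>C[C@:1]1(c2cc(F)cc(F)c2)[O:5][C:2](Cl)=[CH:9][C:3](=[O:6])[O:4]1`

`Cl[C:2]([CH:9]=[C:3]=[O:6])=[O:5].C[C:1](c1c(F)c(F)c(F)c(F)c1F)=[O:4]>>C[C@:1]1(c2c(F)c(F)c(F)c(F)c2F)[O:5][C:2](Cl)=[CH:9][C:3](=[O:6])[O:4]1`

Taken from left to right as drawn, the one reaction is a [4+2] cycloaddition of an alpha-oxoketene with a carbonyl compound to a 1,3-dioxin-4-one and so is the other.

The 3,5-difluorophenyl member and the pentafluorophenyl member share one alpha-oxoketene on the left-hand side. Its chain starts at C2, which bears chlorine and a double bond to O5, and passes through C9, which carries one hydrogen, to the ketene carbon C3, which carries O6. Beside it stands a carbonyl compound whose carbonyl carbon C1 bears a methyl group and an aryl group and is doubly bonded to O4. The right-hand side of each reaction is one molecule with a six-membered ring. The ring closes through the atoms C1, O5, C2, C9, C3 and O4. The new bonds are O5-C1 and C3-O4, and no connection between atoms of the left-hand side is broken outright. C1-O4, O5-C2 and C9-C3 each drop to a single bond, and C2-C9 rises to a double bond. One group differs between the members: the aryl group on C1. The 3,5-difluorophenyl member has fluorine on the two aryl positions meta to C1, and the pentafluorophenyl member has fluorine on each of the five aryl positions open to it. On both sides this group sits directly on C1, an atom whose bonds change: at the carbonyl carbon on the left-hand side, at the ring carbon between O4 and O5 on the right-hand side. Each fluorine atom is separated from C1 by at least two aryl carbons.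

Which member has the lower, that is the more negative, reaction energy is said only for differences above 1.0 kcal/mol; the same structures, those optimised at B3LYP-D3(BJ)/def2-SVP, are used at both levels; for both members the reaction energy is taken between the separate, relaxed molecules of the two sides, right-hand side less left-hand side; the reaction energies compared are electronic ones, for the gas phase. Taken at B3LYP-D3(BJ)/def2-SVP, the reaction energy is -17.5 kcal/mol in the 3,5-difluorophenyl member's case and -16.1 kcal/mol in the pentafluorophenyl member's; the 3,5-difluorophenyl member's reaction energy is the lower of the two, by 1.4 kcal/mol. At B3LYP-D3(BJ)/def2-TZVP the 3,5-difluorophenyl member shows a reaction energy of -10.7 kcal/mol, the pentafluorophenyl member one of -8.5 kcal/mol: a difference of 2.2 kcal/mol, and the 3,5-difluorophenyl member lies lower. Subtracting the 3,5-difluorophenyl member's reaction energy from the pentafluorophenyl member's gives the energy of a formal exchange: the pentafluorophenyl member's reaction forwards, the 3,5-difluorophenyl member's backwards. From B3LYP-D3(BJ)/def2-SVP to B3LYP-D3(BJ)/def2-TZVP, +6.8 kcal/mol is the shift of the 3,5-difluorophenyl member's reaction energy and +7.6 kcal/mol that of the pentafluorophenyl member's; the difference reads +1.4 kcal/mol at B3LYP-D3(BJ)/def2-SVP and +2.2 kcal/mol at B3LYP-D3(BJ)/def2-TZVP and so changes by 0.8 kcal/mol. From 468 reactions of this class 824 pairs were formed and counted: the median sizes are 7.5 kcal/mol for the shift of a reaction energy and 0.5 kcal/mol for the change of a difference; in eight pairs out of ten the change stays at 1.0 kcal/mol or less; a lower member is named at B3LYP-D3(BJ)/def2-SVP in 551 pairs; at B3LYP-D3(BJ)/def2-TZVP that member stays lower in 502, gives way in none, and the call is too close in 49; this pair was itself counted. On a further pair from this class, take the difference at B3LYP-D3(BJ)/def2-TZVP to be its value at B3LYP-D3(BJ)/def2-SVP: within 1.0 kcal/mol of that value eight times out of ten; the ranking is kept in 502 of 551 ranked pairs; single reaction energies are shifted at least twice as much, 7.5 kcal/mol against 0.5 kcal/mol in the median; the 1.0 kcal/mol reflects how the differences scatter, not how accurate either level is. The rule, applied to this pair, misses by 0.8 kcal/mol, within the 1.0 kcal/mol allowed; the 3,5-difluorophenyl member stays the lower member, at B3LYP-D3(BJ)/def2-SVP and at B3LYP-D3(BJ)/def2-TZVP.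

How often such an estimate holds was counted on some computed cases of the class; for further cases it may hold less often.

With the geometries unchanged, a better level, ωB97M-V/def2-TZVP, gives reaction energies of -18.8 kcal/mol for the 3,5-difluorophenyl member and -17.0 kcal/mol for the pentafluorophenyl member.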